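How far along its path does the saddle point of this step lie, and does it stand where the other steps of its kind stand?

Begin with the groups on the labelled atoms in `C[C:2]1=[CH:4][C:1](=O)[C@@H:6]1c1ccco1>>C/[C:2]([CH:4]=[C:1]=O)=[CH:6]/c1ccco1`. On the left, C2 bears a methyl group and C4 bears one hydrogen, and a double bond joins these two carbons. C1 is a carbonyl carbon: it bears its oxygen and is bonded to C4 and C6. C6 bears one hydrogen and a furan ring, attached through the furan carbon next to the furan oxygen. C6 therefore has the carbonyl group on one side and the methyl-bearing C2 on the other, and the furan ring stands directly on one end of the C1-C6 bond. Go round the reactant and you pass C1, C4, C2 and C6 and come back to C1, so these four carbons make up a four-membered ring.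

The step drawn here, read from left to right, is an electrocyclic ring opening of a cyclobutenone to a vinylketene.

Now read across the arrow, atom by atom. The C1-C6 bond breaks, and the ring is open. C1-C4 rises to a double bond, and C1 keeps its double bond to oxygen, so C1 now has two double bonds and carries no hydrogen or carbon substituent of its own beyond C4. That is the ketene end of the product. C4 keeps its one hydrogen. C4-C2 drops to a single bond, and C2-C6 rises to a double bond. C2 still bears the methyl group, and C6 still bears its hydrogen and the furan ring, which is drawn unchanged on both sides of the arrow. In the product the furan ring therefore stands directly on the C2-C6 double bond, and the methyl group stands on the other carbon of that bond.

Four bonds change in this step: one breaks, three change their order, and no bond forms between atoms that were apart in the reactant. The one bond that is lost outright is C1-C6, and that is the bond to follow along the path.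

Counted from the minimum at the reactant end of the path, the energies are electronic, at B3LYP-D3(BJ)/def2-SVP in the gas phase; how far a bond has come is measured by the share made of its change in Wiberg bond order from end to end of the path. The step has a barrier of 25.6 kcal/mol and a reaction energy of -6.4 kcal/mol. At the saddle point C1-C6 measures 2.16 Å (bond order 0.37). At the saddle point the breaking bond has come 62% of its way; its class, 632 steps computed alike, has a median of 59%, with eight of ten from 56% to 63%: this step lies at the upper edge of that span, within a point of its end. Up to a reaction energy of -1.5 kcal/mol, their median, these steps make up the half with the lower reaction energies, with saddle points at a median of 58%; the other half at 60%: in this class the bonds have come less far at the saddle points of the steps with the lower reaction energies; this step is of the half with the lower reaction energies. Its class beside two others computed alike, in the order of their median reaction energies; each gives that median and the median of how far the bonds have come at the saddle points: a 1,3-dipolar cycloaddition of an azomethine imine to an alkene, 120 steps: -37.5 kcal/mol, 31%; a 1,3-dipolar cycloaddition of an azimine to an alkene, 45 steps: -26.9 kcal/mol, 39%; this step's class, 632 steps: -1.5 kcal/mol, 59%. A next step of this step's class has 4 points to allow for around the class's median: eight of ten or more of its steps keep within that; less far the lower that next step's reaction energy.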